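Start with the drawing: `CO/[C:7](=[N:6]\C)[N-:9][N+:3]#[C:5]c1ccc(C)cc1>>CO[c:7]1[n:6](C)[c:5](-c2ccc(C)cc2)[n:3][n:9]1`. C7 carries a methoxy group and a double bond to N6, and N6 carries a methyl group. C7 is also bonded to N9, which has the formal negative charge. N9 is bonded to N3, which has the formal positive charge, and N3 has a triple bond to C5. C5 carries a para-methylphenyl ring. So the two ends that have to meet are C5, with its aryl ring, and N6, with its methyl group.

As drawn, from left to right, this step is a ring closure of an N-imidoyl nitrile imine to a 4H-1,2,4-triazole.

One bond forms, C5-N6, and it closes the ring. In the drawn product, C7-N6 drops to a single bond and N9-C7 rises to a double bond. C5-N3 is triple on the left and part of the ring on the right. The product ring has five atoms, three of them nitrogen, and the methyl group stays on the nitrogen between the two ring carbons.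

How high is the saddle point on the way to this ring? And what do I mean by "the barrier", given that one saddle point can be quoted in several kinds of energy and at several levels? How far apart do those numbers lie?

For these notes, the setting, unless another is named: electronic energy, ωB97M-V/def2-TZVP//B3LYP-D3(BJ)/def2-SVP, the gas phase, with a barrier measured from the reactant at its lowest located minimum. On that footing the step has a 4.8 kcal/mol barrier at ωB97M-V/def2-TZVP//B3LYP-D3(BJ)/def2-SVP in the gas phase, in electronic energy, above the reactant at its lowest located minimum.

Now the kinds of energy, one layer at a time, on the same saddle point and the same minimum. With the zero-point term included, the step has a 4.4 kcal/mol barrier at ωB97M-V/def2-TZVP//B3LYP-D3(BJ)/def2-SVP in the gas phase, in electronic energy with zero-point energy, above the reactant at its lowest located minimum. Enthalpy brings a 3.9 kcal/mol barrier at ωB97M-V/def2-TZVP//B3LYP-D3(BJ)/def2-SVP in the gas phase, in enthalpy, above the reactant at its lowest located minimum. Free energy comes next, with a 4.8 kcal/mol barrier at ωB97M-V/def2-TZVP//B3LYP-D3(BJ)/def2-SVP in the gas phase, in free energy (harmonic, 1 atm), above the reactant at its lowest located minimum. Changing the standard state gives a 4.8 kcal/mol barrier at ωB97M-V/def2-TZVP//B3LYP-D3(BJ)/def2-SVP in the gas phase, in free energy (harmonic, 1 M), above the reactant at its lowest located minimum.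

The treatment of low modes after Grimme gives each vibration an entropy between that of a harmonic oscillator and that of a free rotor, closer to the rotor the softer the vibration, while zero-point energy and enthalpy stay harmonic. With that treatment the step has a 4.9 kcal/mol barrier at ωB97M-V/def2-TZVP//B3LYP-D3(BJ)/def2-SVP in the gas phase, in free energy (low modes after Grimme, 1 atm), above the reactant at its lowest located minimum. The other standard state gives a 4.9 kcal/mol barrier at ωB97M-V/def2-TZVP//B3LYP-D3(BJ)/def2-SVP in the gas phase, in free energy (low modes after Grimme, 1 M), above the reactant at its lowest located minimum.

Next, the level of theory, on unchanged geometries: one set of structures, the saddle point and the minima on both sides as optimised at B3LYP-D3(BJ)/def2-SVP, gives a barrier in electronic energy above the reactant at its lowest located minimum in the gas phase of 5.7 kcal/mol at B3LYP-D3(BJ)/def2-SVP, 4.7 kcal/mol at B3LYP-D3(BJ)/6-31G(d), 5.4 kcal/mol at ωB97X-D/6-311+G(d,p) and 4.8 kcal/mol at ωB97M-V/def2-TZVP. For one pair of these, set against B3LYP-D3(BJ)/def2-SVP, ωB97X-D/6-311+G(d,p)//B3LYP-D3(BJ)/def2-SVP moves the barrier, counted from the reactant at its lowest located minimum, by 0.3 kcal/mol: the two values count as about the same; both barriers are in electronic energy in the gas phase.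

Last, where the step leads. The path ends with a -50.3 kcal/mol reaction energy at B3LYP-D3(BJ)/def2-SVP in the gas phase, in electronic energy, between the minima at the two ends of the path. The same two minima have a -57.9 kcal/mol reaction energy at ωB97M-V/def2-TZVP//B3LYP-D3(BJ)/def2-SVP in the gas phase, in electronic energy, between the minima at the two ends of the path.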